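Student: If a paper quotes a barrier for this azide plus enal cycloaddition, how does that number depend on the level it was obtained at?

Tutor: Let us begin with the molecules as drawn. The azide `CC(C)[N:1]=[N+:8]=[N-:2]` is a chain of three nitrogens. N1 bears the isopropyl group, N8 sits in the middle with the formal positive charge, and N2 is the free end with the formal negative charge. The partner is `C/[CH:4]=[CH:7]/C=O`. Its alkene carbon C4 bears a methyl group, and C7 is bonded to the aldehyde carbon.

Now look at the product, `CC(C)[N:1]1[N:8]=[N:2][C@@H:7](C=O)[C@@H:4]1C`. Two bonds are new. N1-C4 forms, which joins the isopropyl-bearing nitrogen to the methyl-bearing carbon. N2-C7 forms, which joins the free nitrogen end to the carbon next to the aldehyde. C4-C7 drops to a single bond, and so does N1-N8. At the saddle point the reacting atoms N1, N8, N2, C7 and C4 form a ring of five atoms, and the aldehyde's carbonyl group there is s-cis to the reacting C4-C7 double bond.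

The saddle point and the minima on both sides were optimised at B3LYP-D3(BJ)/def2-SVP in the gas phase. The other two levels are single points on those structures.

That leaves your question in two parts. What does going to each of the other levels do to the barrier? And how high is the barrier at each one?

A convention comes before any number: energies are given in electronic energy at B3LYP-D3(BJ)/def2-SVP in the gas phase, unless something else is named, and a barrier is counted from the separated molecules.

The shifts come next, one level after the other. For this saddle point, going from B3LYP-D3(BJ)/def2-SVP to M06-2X/6-31G(d)//B3LYP-D3(BJ)/def2-SVP, in electronic energy in the gas phase, raises the barrier, counted from the separated molecules, by 3.0 kcal/mol. With the third level, going from B3LYP-D3(BJ)/def2-SVP to ωB97X-D/def2-TZVP//B3LYP-D3(BJ)/def2-SVP, in electronic energy in the gas phase, raises the barrier, counted from the separated molecules, by 8.8 kcal/mol.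

Now the barriers themselves, in the same order of levels: keeping the structures of the saddle point and of the minima on both sides as B3LYP-D3(BJ)/def2-SVP gave them, the barrier in electronic energy above the separated molecules in the gas phase is 8.9 kcal/mol at B3LYP-D3(BJ)/def2-SVP, 11.8 kcal/mol at M06-2X/6-31G(d) and 17.7 kcal/mol at ωB97X-D/def2-TZVP.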